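Start with the bonds to be made and broken in `O=C[C:1]([CH:2]=[CH2:4])=[CH2:8].C[C:7](c1ccco1)=[S:3]>>C[C@:7]1(c2ccco2)[CH2:8][C:1](C=O)=[CH:2][CH2:4][S:3]1`: what has to change between C8 and C7, and between C4 and S3?

As drawn, from left to right, this step is a hetero-Diels-Alder reaction of a diene with a thiocarbonyl compound.

Take the diene, `[CH2:4]=[CH:2][C:1](=[CH2:8])C=O`: C8 and C4 are its two methylene ends, C8 double-bonded to C1 and C4 double-bonded to C2, and C1 carries the aldehyde group. Its partner, `C[C:7](=[S:3])c1ccco1`, has a double bond between C7 and S3, and C7 carries a methyl group and a furan ring, attached at the ring carbon next to the ring oxygen.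

Where do the new bonds go? You make C8-C7 at the methylene end beside the carbon with the aldehyde group, and C4-S3 at the other end of the diene. And what becomes of the old double bonds? C7-S3 drops to a single bond, C8-C1 drops to a single bond, C2-C4 drops to a single bond, and C1-C2 rises to a double bond.

What you get is `C[C@:7]1(c2ccco2)[CH2:8][C:1](C=O)=[CH:2][CH2:4][S:3]1`: a new six-membered ring of one sulfur and five carbons, in which C7, drawn with one configuration, now bears the methyl group, the furan ring, S3 and C8.

Both barriers are electronic energies in the gas phase, counted from the separated molecules, on geometries from B3LYP-D3(BJ)/def2-SVP.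

This step's barrier is 9.7 kcal/mol at M06-2X/def2-TZVP and 10.7 kcal/mol at ωB97M-V/def2-TZVP: it moves by +1.0 kcal/mol.

In its class the 148 steps computed alike have a median move of +0.6 kcal/mol; between -0.5 kcal/mol and +1.2 kcal/mol fall eight of ten moves: this step lies inside that span.

The class's median move, +0.6 kcal/mol, is smaller than the allowance, so it is the allowance that counts; on a next step computed alike the M06-2X/def2-TZVP barrier and the class's median together estimate the barrier that ωB97M-V/def2-TZVP would give, allowance 1.1 kcal/mol: eight of ten or more of the counted steps lay inside.

With no median added, this step's two barriers, 9.7 kcal/mol and 10.7 kcal/mol, are 1.0 kcal/mol apart; the class's median added gives a sum of 10.3 kcal/mol, 0.4 kcal/mol away: within the allowance.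

This step is one of the 148 steps counted.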